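We begin at the reactant end of the path, where every bond still stands as drawn, and we write the whole step on the board: `c1ccc(CC[C:9]#[CH:2])cc1.C[B:5](Cl)[Cl:6]>>C[B:5](Cl)/[C:9](CCc1ccccc1)=[CH:2]\[Cl:6]`. On the left is the alkyne `[CH:2]#[C:9]CCc1ccccc1`. C9 is the inner carbon of the triple bond and carries a chain of two methylene groups ending in a phenyl ring, while C2 is the terminal carbon and carries one hydrogen. The second reactant is `C[B:5](Cl)[Cl:6]`, in which boron B5 holds a methyl group and two chlorine atoms, and one of those chlorines is Cl6. On the right of the arrow, B5 is bonded to C9 and keeps its methyl group and its other chlorine, while Cl6 is now bonded to C2.

The step drawn here, read from left to right, is a haloboration of an alkyne, boron and the halogen adding to one side over four centres.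

Let us read the changes off the drawing. Two bonds form, C9-B5 and C2-Cl6, and one breaks, B5-Cl6. C9-C2 is drawn triple on the left and double on the right. The atoms to watch are C9, C2, B5 and Cl6.

Two conventions go on the board now. Energies are given in electronic energy at B3LYP-D3(BJ)/def2-SVP in the gas phase and a barrier is counted from the complex of the two partners, unless something else is named. The bond orders are of Wiberg's kind, in the IAO basis and the charges are IAO charges.

With those in place we walk along the path from the reactant end. Where does the transition state lie? The transition state lies at 44% of the stretch of the path in which the bonds change. We look at B5, at its bonds to C9 and Cl6, and at C2 at that place. The point at 44% of the stretch of the path in which the bonds change has an electronic energy at B3LYP-D3(BJ)/def2-SVP in the gas phase of 21.1 kcal/mol above the complex of the two partners, with 1.69 Å for C9-B5 (bond order 0.67), 2.43 Å for C2-Cl6 (0.26), 1.98 Å for B5-Cl6 (0.77). Which of the two new bonds has come further there? At the transition state, C9-B5 is further along than C2-Cl6. And how far have the three changing bonds come at that place? At the transition state the three forming and breaking bonds stand, on average, at 43% of their change in bond order; under 40% counts as early and over 60% as late, so it is central; the per cent of the stretch measures something else, the place on the way. How high is the climb for these atoms? The calculation assigns the step a barrier that comes to 21.1 kcal/mol above the complex of the two partners, in electronic energy at B3LYP-D3(BJ)/def2-SVP in the gas phase. Beside it we place a barrier that comes to 22.2 kcal/mol above the complex of the two partners, in electronic energy at ωB97M-V/def2-TZVP//B3LYP-D3(BJ)/def2-SVP in the gas phase.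

Next we take the bonds in sequence along the whole stretch. Do they change together or one after the other? Along the path C9-B5 changes before C2-Cl6, and along the path C2-Cl6 and B5-Cl6 change together. Where does each bond stand at the middle of its change? C9-B5 is half changed at 33% of the stretch of the path in which the bonds change, C2-Cl6 is half changed at 51% of that stretch, and B5-Cl6 is half changed at 53% of that stretch.

Then we turn to Cl6 and its bonds to C2 and B5. The point at 99% of the stretch of the path in which the bonds change has an electronic energy at B3LYP-D3(BJ)/def2-SVP in the gas phase of 3.7 kcal/mol below the complex of the two partners, with 1.57 Å for C9-B5 (bond order 0.95), 1.78 Å for C2-Cl6 (0.99), 2.81 Å for B5-Cl6 (0.09). The point at 99% of that stretch is not the path's end: its energy stands 3.5 kcal/mol above the minimum at the product end of the path. For the step the calculation gives a reaction energy that comes to -7.2 kcal/mol between the minima at the two ends of the path, in electronic energy at B3LYP-D3(BJ)/def2-SVP in the gas phase.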